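On seeing the two structures, the forecaster's first thought would be of a five-membered ring closing between the two ends of one molecule and the triple bond of the other. The reaction as drawn is `COC(=O)[C:3]#[N+:9][N-:7]C.C[C:1]#[C:8]C=O>>COC(=O)[c:3]1[n:9][n:7](C)[c:8](C=O)[c:1]1C`. The step drawn here, read from left to right, is a 1,3-dipolar cycloaddition of a nitrile imine to an alkyne. Partner A is `C[N-:7][N+:9]#[C:3]C(=O)OC`, which bears C3, N7 and N9, and partner B is `C[C:1]#[C:8]C=O`, which bears C1 and C8. Two bonds form in the drawing, C3-C1 and N7-C8, and the ring of the product holds C3, N9, N7, C8 and C1. C3 carries the ester group and N7 a methyl group, while C8 carries the formyl group and C1 another methyl group.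

The forecaster reasoned that the formyl group on C8 would polarise the triple bond and make C1 the electrophilic site. It reasoned that C3 would keep the largest nucleophilic coefficient despite the ester group, so C3 should reach for C1 first. The forecaster thought that N7-C8 would form behind C3-C1 because nitrogen would be the less nucleophilic terminus and C8 the less electrophilic carbon. A distinctly uneven saddle point would be the result, with N7-C8 noticeably longer than C3-C1. The forecaster judged that a dipole of this kind should lie at a small orbital gap from an alkyne that the formyl group would make a good acceptor. It inferred its figure for the barrier from that reactivity. The forecaster argued that a strongly exothermic ring closure should need only partial bond formation at the saddle point, so the transition state should lie early.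

In the calculation, the path has a single stage. Its saddle point carries a single imaginary frequency of 321i cm-1. The optimised structure has C3-C1 measuring 2.20 Å at the transition state. The forecast of 2.15 Å for C3-C1 was 0.05 Å too short, which counts as a hit. For the nitrogen-carbon contact, the saddle point has N7-C8 measuring 2.60 Å. The forecast of 2.50 Å for N7-C8 was 0.10 Å too short, which counts as a hit. The ring then closes with C3-C1 measuring 1.42 Å at the product end of the path and N7-C8 measuring 1.38 Å. Of the stretching of the two forming bonds in the imaginary mode, C3-C1 makes up 84%.

To see how far the bonds have come at this point, note that the bond orders are of Wiberg's kind, in the IAO basis and the charges are IAO charges, at B3LYP-D3(BJ)/def2-SVP. The two new bonds appear as C3-C1 with a bond order of 0.28 at the transition state and N7-C8 with a bond order of 0.12. The two triple bonds of the partners appear as C3-N9 with a bond order of 1.97 and C1-C8 with a bond order of 2.47. C3-C1 stands at 21% of its change in bond order, and N7-C8 stands at 10% of its change in bond order. The two forming bonds have made 15% of their change in bond order on average. The blind forecast that the transition state would be early holds: the saddle point is early.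

Charges at the reacting atoms come in pairs. Partner A has C3 with a charge of -0.07 e at the reactant end of the path and C3 with a charge of -0.02 e at the transition state. Partner A also has N7 with a charge of -0.21 e at the reactant end of the path and N7 with a charge of -0.14 e at the transition state. Partner B has C1 with a charge of 0.03 e at the reactant end of the path and C1 with a charge of 0.00 e at the transition state. Partner B also has C8 with a charge of -0.12 e at the reactant end of the path and C8 with a charge of -0.10 e at the transition state.

With the atoms placed, the energies come next, and here the level is PBE0-D3(BJ)/def2-TZVP//B3LYP-D3(BJ)/def2-SVP in the gas phase, energies are told in electronic energy and a barrier is measured from the separated molecules, save where something else is named. Partner A has the HOMO of partner A at -6.5 eV at B3LYP-D3(BJ)/def2-SVP and the LUMO of partner A at -1.3 eV at B3LYP-D3(BJ)/def2-SVP. Partner B has the HOMO of partner B at -7.4 eV at B3LYP-D3(BJ)/def2-SVP and the LUMO of partner B at -1.8 eV at B3LYP-D3(BJ)/def2-SVP. The gap from the HOMO of partner A to the LUMO of partner B at B3LYP-D3(BJ)/def2-SVP, 4.7 eV, is smaller than the gap from the HOMO of partner B to the LUMO of partner A at B3LYP-D3(BJ)/def2-SVP, 6.1 eV. Reaching the saddle point takes an electronic distortion energy of partner A of 10.3 kcal/mol at B3LYP-D3(BJ)/def2-SVP in the gas phase. Partner B needs an electronic distortion energy of partner B of 6.5 kcal/mol at B3LYP-D3(BJ)/def2-SVP in the gas phase. Against these costs stands an electronic interaction energy of -17.9 kcal/mol between the two distorted partners at the transition state at B3LYP-D3(BJ)/def2-SVP in the gas phase. The step as a whole comes to a -119.7 kcal/mol reaction energy at PBE0-D3(BJ)/def2-TZVP//B3LYP-D3(BJ)/def2-SVP in the gas phase, in electronic energy, between the separate, relaxed molecules of the two sides. The calculation finds a 7.7 kcal/mol barrier at PBE0-D3(BJ)/def2-TZVP//B3LYP-D3(BJ)/def2-SVP in the gas phase, in electronic energy, above the complex of the two partners. On the geometries optimised at B3LYP-D3(BJ)/def2-SVP, the saddle point's and those of the minima on both sides, the barrier in electronic energy above the separated molecules in the gas phase comes to 5.5 kcal/mol at M06-2X/def2-TZVP, 2.8 kcal/mol at ωB97X-D/def2-SVP and 1.7 kcal/mol at PBE0-D3(BJ)/def2-TZVP. The blind forecast of 11.0 kcal/mol for the barrier in electronic energy above the separated molecules at PBE0-D3(BJ)/def2-TZVP//B3LYP-D3(BJ)/def2-SVP in the gas phase was 9.3 kcal/mol too high.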